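What does it take to open the four-membered ring in this step: `C[C:7]1=[CH:2][S:5][C@H:8]1F>>C/[C:7]([CH:2]=[S:5])=[CH:8]\F`? The step drawn here, read from left to right, is a four-electron ring opening of a 2H-thiete. The ring is made of S5, C2, C7 and C8, with a double bond between C2 and C7. C7 carries the methyl group, C8 carries the fluorine and one hydrogen, and C2 carries one hydrogen. One bond breaks, S5-C8. In the drawn product, C2-C7 drops to a single bond, C7-C8 rises to a double bond and S5-C2 rises to a double bond, leaving an open chain with sulfur at one end and fluorine at the other.

How stretched is the breaking bond at the top of the path, and how have the three neighbouring bonds moved by then? For these questions, the charges are IAO charges and the bond orders are of Wiberg's kind, in the IAO basis, at B3LYP-D3(BJ)/def2-SVP. The calculation places S5-C8 at 1.89 Å at the reactant end of the path and S5-C8 at 2.43 Å at the transition state. How far has the breaking bond gone? S5-C8 has made 49% of its change in bond order, with S5-C8 with a bond order of 0.55. Around it, the ring shows S5-C2 with a bond order of 1.38, C7-C8 with a bond order of 1.25 and C2-C7 with a bond order of 1.53. Where does this structure stand between the two ends? The saddle point is central, and the path runs in one stage.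

Which end of the breaking bond takes up electrons? The sulfur end shows 0.08 e on S5 at the reactant end of the path against -0.07 e on S5 at the transition state. The carbon end shows 0.13 e on C8 at the reactant end of the path against 0.23 e on C8 at the transition state.

How high is the climb? Unless something else is named, an energy here is an electronic energy at ωB97X-D/def2-SVP on geometries from B3LYP-D3(BJ)/def2-SVP in the gas phase and a barrier is counted from the reactant at its lowest located minimum. The opening costs a barrier of 21.0 kcal/mol in electronic energy above the reactant at its lowest located minimum at ωB97X-D/def2-SVP//B3LYP-D3(BJ)/def2-SVP in the gas phase. And where does the step end? The open chain `C/C(C=S)=C\F` comes out with a reaction energy of -8.3 kcal/mol in electronic energy between the reactant and the product, each at its lowest located minimum at ωB97X-D/def2-SVP//B3LYP-D3(BJ)/def2-SVP in the gas phase.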